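I start with the groups on the reacting carbons of `C[C:1](C)=[C:3]=O.CC(=O)N(C)[C:8]#[C:9]C(F)(F)F>>CC(=O)N(C)[C:8]1=[C:9](C(F)(F)F)[C:3](=O)[C:1]1(C)C`. In the ketene, C1 carries two methyl groups and C3 carries the oxygen. On the alkyne, C8 carries a nitrogen that bears a methyl group and an acetyl group, while C9 carries a trifluoromethyl group. In the product C1 is joined to C8 and C3 is joined to C9, so C1-C8 and C3-C9 are the two new bonds. C1-C3 drops to a single bond. C8-C9 is a triple bond on the left and a double bond on the right. The product holds a four-membered ring, with the oxygen still on one of the ring carbons and the two methyl groups together on another.

As drawn, from left to right, this step is a [2+2] cycloaddition of a ketene with an alkyne to a cyclobutenone.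

When I plan a reaction I like one number for the barrier to work with, and here that wish opens some questions. How high is the barrier of this step? From which starting point is it counted? And what happens to the figure when the same structures are taken through other methods?

Unless something else is named, an energy here is an electronic energy at ωB97M-V/def2-TZVP on geometries from B3LYP-D3(BJ)/def2-SVP in the gas phase, and a barrier is counted from the separated molecules. The calculation finds a barrier in electronic energy above the separated molecules at ωB97M-V/def2-TZVP//B3LYP-D3(BJ)/def2-SVP in the gas phase that comes to 18.5 kcal/mol.

The ketene and the alkyne also form a complex of the two partners, and that complex is a second place to start the count. The same saddle point then carries a barrier in electronic energy above the complex of the two partners at ωB97M-V/def2-TZVP//B3LYP-D3(BJ)/def2-SVP in the gas phase that comes to 24.7 kcal/mol.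

The distance between the two starting points can also be read with the method that produced the geometries. Counted from the complex of the two partners the barrier in electronic energy at B3LYP-D3(BJ)/def2-SVP in the gas phase is 8.7 kcal/mol higher than counted from the separated molecules. Keep basis-set superposition in mind: with a double-zeta basis, partners that sit close use each other's basis functions, so the complex and the saddle point both come out a few kcal/mol too low relative to the separated molecules.

Now I keep the structures as they are and change only the method. The barrier in electronic energy above the separated molecules in the gas phase, always with the saddle point and the minima on both sides as optimised at B3LYP-D3(BJ)/def2-SVP, comes to 12.2 kcal/mol at B3LYP-D3(BJ)/def2-SVP, 18.5 kcal/mol at B3LYP/6-31G(d), 17.9 kcal/mol at M06-2X/6-311+G(d,p), 16.1 kcal/mol at ωB97X-D/def2-SVP and 18.5 kcal/mol at ωB97M-V/def2-TZVP.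

Each of the other methods can also be read as a shift, one at a time, against the method behind the geometries. To begin with, going from B3LYP-D3(BJ)/def2-SVP to B3LYP/6-31G(d)//B3LYP-D3(BJ)/def2-SVP, in electronic energy in the gas phase, raises the barrier, counted from the separated molecules, by 6.3 kcal/mol. Next, going from B3LYP-D3(BJ)/def2-SVP to M06-2X/6-311+G(d,p)//B3LYP-D3(BJ)/def2-SVP, in electronic energy in the gas phase, raises the barrier, counted from the separated molecules, by 5.7 kcal/mol. Finally, going from B3LYP-D3(BJ)/def2-SVP to ωB97X-D/def2-SVP//B3LYP-D3(BJ)/def2-SVP, in electronic energy in the gas phase, raises the barrier, counted from the separated molecules, by 3.9 kcal/mol.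

That leaves the question of where the step leads once the four-membered ring is closed.

The step has a reaction energy of -46.3 kcal/mol in electronic energy between the minima at the two ends of the path at ωB97M-V/def2-TZVP//B3LYP-D3(BJ)/def2-SVP in the gas phase.

The path shows a reaction energy of -45.5 kcal/mol in electronic energy between the minima at the two ends of the path at B3LYP-D3(BJ)/def2-SVP in the gas phase.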